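Begin at the reactant end of the path, before any bond has started to change. The step, as a chemist writes it on the page, is `F[C:4][F:7].CC(C)(Oc1ccccc1)[C:6]#[CH:9]>>CC(C)(Oc1ccccc1)[C:6]1=[CH:9][C@@:4]1(F)[F:7]`. As drawn, from left to right, this step is an addition of a singlet carbene to an alkyne (a cyclopropene forms).

The small partner is `F[C:4][F:7]`, difluorocarbene: one carbon, C4, holding two fluorine atoms, one of them labelled F7. C4 has those two bonds and no others, with no hydrogen and no carbon group on it. The other partner is `[CH:9]#[C:6]C(C)(C)Oc1ccccc1`, a terminal alkyne that also contains an ether. Its triple bond runs between C6 and C9. C9 is the end of the chain and carries one hydrogen. C6 is the inner alkyne carbon, and it carries no hydrogen. It is joined to a quaternary carbon that holds two methyl groups and the oxygen of a phenoxy group. That oxygen stands two bonds away from C6, and the phenyl ring is bonded directly to the oxygen. The two alkyne carbons therefore differ as drawn: C9 has a hydrogen as its one substituent, and C6 has the quaternary carbon.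

Now read across the arrow. C4 ends up bonded to both alkyne carbons. The new bond C4-C9 forms at the hydrogen-bearing end, and the new bond C4-C6 forms at the substituted end. That makes two bonds that form, and none that break as drawn. The link between C6 and C9 is triple on the left of the arrow and double on the right.

The product is `CC(C)(Oc1ccccc1)[C:6]1=[CH:9][C:4]1(F)[F:7]`, a cyclopropene: a three-membered carbon ring with one double bond inside it. In that ring C4 is the carbon with no double bond, and it keeps both fluorines. C9 keeps its hydrogen, and C6 keeps the quaternary carbon with its two methyl groups and its phenoxy group. The methyl groups, the ether oxygen and the phenyl ring are drawn the same on both sides of the arrow. Every change drawn lies among C4, C6 and C9.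

How far a bond has come means the share that it has made of its change in Wiberg bond order between the path's two ends; energies are electronic, at B3LYP-D3(BJ)/def2-SVP, in the gas phase, counted from the complex of the two partners. This step's barrier is 8.4 kcal/mol and its reaction energy -53.9 kcal/mol. At the saddle point C4-C9 measures 1.94 Å (bond order 0.44) and C4-C6 measures 2.56 Å (bond order 0.34). At the saddle point the two forming bonds have come 38% of their way on the mean; its class, 83 steps computed alike, has a median of 25%, with eight of ten from 19% to 36%: this step lies over the upper end of that span. These steps split at their median reaction energy, -66.5 kcal/mol: the more downhill half has its saddle points at a median of 25%, the other half at 28%: in this class the bonds have come less far at the saddle points of the more downhill steps; this step is of the less downhill half. Its class beside two others computed alike, in the order of their median reaction energies; each gives that median and the median of how far the bonds have come at the saddle points: this step's own class, 83 steps: -66.5 kcal/mol, 25%; 2,118 steps of the kind a Claisen-type [3,3]-sigmatropic rearrangement of an allyl vinyl or allyl aryl ether, sulfide or amine: -16.3 kcal/mol, 44%; 329 steps of the kind a four-electron ring opening of a 1-azetine: -6.0 kcal/mol, 47%. In this step's class the bonds have come within 11 points of the class's median in eight of ten or more of the steps: so much to allow for on a next step of the class; less far the more downhill that next step is. On the same geometries the more reliable ωB97M-V/def2-TZVP gives this step a barrier of 15.5 kcal/mol. For steps of this kind ωB97M-V/def2-TZVP puts the reaction energy about 4 kcal/mol higher than B3LYP-D3(BJ)/def2-SVP does, which would make it about -50 kcal/mol for this step. At ωB97M-V/def2-TZVP the median reaction energy for this step's class would be about -62 kcal/mol in place of -66.5 kcal/mol.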